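How high is the barrier of this step, and what does "the barrier" mean here?

Take the drawing as it stands: `C[C:9](c1cccc(F)c1)=[CH2:1].C[C:7](=[O:6])[O:3][OH:8]>>C[C@:9]1(c2cccc(F)c2)[CH2:1][O:8]1.C[C:7]([OH:6])=[O:3]`. In the alkene `[CH2:1]=[C:9](C)c1cccc(F)c1`, C9 carries a methyl group and an aryl ring with a fluorine in the meta position, and C1 is a methylene end. In the peracid `C[C:7](=[O:6])[O:3][OH:8]`, O8 carries H8 and is joined to O3. O3 sits on the carbonyl carbon C7, which also bears O6. Reading across the arrow, C1-O8 and C9-O8 form, O8-O3 and O8-H8 break, and H8-O6 forms. The products are `C[C@]1(c2cccc(F)c2)CO1`, which holds a three-membered ring, and the acid `CC(=O)O`.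

The step drawn here, read from left to right, is an epoxidation of an alkene by a peracid (the Prilezhaev reaction).

From the structures one would expect the methyl group to make the alkene a better nucleophile toward the electrophilic oxygen. The forecaster reasoned that the aryl ring would stabilise a developing positive charge at C9. It expected the meta fluorine to counteract this slightly. The forecaster concluded that the barrier should lie somewhat below that of an unactivated terminal alkene.

For the whole step, the forecaster reasoned that a weak oxygen-oxygen bond and a carbon-carbon pi bond would be traded for two strong carbon-oxygen sigma bonds. It thought the carbonyl of the new carboxylic acid would count on the gaining side. The three-membered ring should take back part of that gain. The lost conjugation between aryl ring and alkene should cost a little more.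

Now to the saddle point itself. Energies are given in electronic energy at ωB97M-V/def2-TZVP//B3LYP-D3(BJ)/def2-SVP in the gas phase, unless something else is named, and a barrier is counted from the separated molecules. For this step the calculation arrives at a 23.0 kcal/mol barrier in electronic energy above the separated molecules at ωB97M-V/def2-TZVP//B3LYP-D3(BJ)/def2-SVP in the gas phase. The blind forecast of 15.0 kcal/mol for the barrier in electronic energy above the separated molecules at ωB97M-V/def2-TZVP//B3LYP-D3(BJ)/def2-SVP in the gas phase came out 8.0 kcal/mol too low.

A second starting point is the complex at the reactant end of the path, and there the climb comes out as a 30.0 kcal/mol barrier in electronic energy above the complex of the two partners at ωB97M-V/def2-TZVP//B3LYP-D3(BJ)/def2-SVP in the gas phase. Counted from the complex of the two partners the barrier in electronic energy at B3LYP-D3(BJ)/def2-SVP in the gas phase is 9.8 kcal/mol higher than counted from the separated molecules. The depth of the complex is no sharp number here: in a double-zeta basis close partners borrow each other's basis functions, and that lowers both the complex and the transition state by a few kcal/mol against the separated molecules.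

Next, hold the geometries fixed and change the method. On the geometries optimised at B3LYP-D3(BJ)/def2-SVP, the saddle point's and those of the minima on both sides, the barrier in electronic energy above the separated molecules in the gas phase comes to 10.6 kcal/mol at B3LYP-D3(BJ)/def2-SVP, 24.2 kcal/mol at M06-2X/6-31G(d), 26.3 kcal/mol at M06-2X/def2-TZVP and 23.0 kcal/mol at ωB97M-V/def2-TZVP. In electronic energy in the gas phase, the change from B3LYP-D3(BJ)/def2-SVP to M06-2X/6-31G(d)//B3LYP-D3(BJ)/def2-SVP raises the barrier, counted from the separated molecules, by 13.6 kcal/mol. Likewise, in electronic energy in the gas phase, the change from B3LYP-D3(BJ)/def2-SVP to M06-2X/def2-TZVP//B3LYP-D3(BJ)/def2-SVP raises the barrier, counted from the separated molecules, by 15.7 kcal/mol.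

Last comes the medium, varied on the same geometries' method. Going from the gas phase to a conductor-like polarizable continuum model of acetonitrile at B3LYP-D3(BJ)/def2-SVP, in electronic energy, lowers the barrier, counted from the separated molecules, by 1.6 kcal/mol; going from the gas phase to the SMD (solvation model based on density) continuum model of acetonitrile at B3LYP-D3(BJ)/def2-SVP, in electronic energy, moves the barrier, counted from the separated molecules, by 0.6 kcal/mol, which counts as about the same. Going from the gas phase to a conductor-like polarizable continuum model of toluene at B3LYP-D3(BJ)/def2-SVP, in electronic energy, moves the barrier, counted from the separated molecules, by 0.7 kcal/mol, which counts as about the same; going from the gas phase to the SMD (solvation model based on density) continuum model of toluene at B3LYP-D3(BJ)/def2-SVP, in electronic energy, moves the barrier, counted from the separated molecules, by 0.0 kcal/mol, which counts as about the same.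

And where does the step lead? The path ends with a reaction energy in electronic energy between the minima at the two ends of the path at ωB97M-V/def2-TZVP//B3LYP-D3(BJ)/def2-SVP in the gas phase that comes to -52.5 kcal/mol. Beside it stands a reaction energy in electronic energy between the minima at the two ends of the path at B3LYP-D3(BJ)/def2-SVP in the gas phase that comes to -52.0 kcal/mol. The calculation also has a reaction energy in electronic energy between the separate, relaxed molecules of the two sides at ωB97M-V/def2-TZVP//B3LYP-D3(BJ)/def2-SVP in the gas phase that comes to -50.7 kcal/mol. The blind forecast of -50.0 kcal/mol for the reaction energy in electronic energy between the separate, relaxed molecules of the two sides at ωB97M-V/def2-TZVP//B3LYP-D3(BJ)/def2-SVP in the gas phase came out 0.7 kcal/mol too high, which counts as a hit.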